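Take the ring of five atoms in which the bonds change, and read it from the reaction as drawn: `C[C:6](C)=[S+:3][O-:5].O=C/[CH:7]=[CH:8]/C(F)(F)F>>C[C:6]1(C)[S:3][O:5][C@H:7](C=O)[C@H:8]1C(F)(F)F`. The step drawn here, read from left to right, is a 1,3-dipolar cycloaddition of a sulfine (a thiocarbonyl oxide) to an alkene.

Which atoms make up that ring? They are C6, S3 and O5 of one molecule, and C7 and C8 of the other. On the left you have the sulfine `C[C:6](C)=[S+:3][O-:5]`, where C6 carries two methyl groups and a double bond to S3. S3 bears a formal positive charge, and O5 bears a formal negative charge. Beside it you have the alkene `O=C/[CH:7]=[CH:8]/C(F)(F)F`, with a double bond between C7 and C8. C7 carries a formyl group, C8 carries a trifluoromethyl group, and you see these two groups drawn trans across the double bond.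

What do you find on the right? You find one molecule, `C[C:6]1(C)[S:3][O:5][C@H:7](C=O)[C@H:8]1C(F)(F)F`, a saturated ring in which neither S3 nor O5 has a formal charge. Which bonds are new? There are two: C6-C8 forms and O5-C7 forms. You can see that O5 bonds to the carbon with the formyl group, and C6 bonds to the carbon with the trifluoromethyl group. Which bonds are gone? In the drawing no bond breaks outright: C6-S3 drops to a single bond, and C8-C7 drops to a single bond. C7 and C8 are each drawn as a stereocentre in the product.

The level is B3LYP-D3(BJ)/def2-SVP in the gas phase, for geometries and harmonic frequencies too; the class is one in which two molecules become one; a reaction energy here is the product side's energy less the reactant side's, taken between the separate, relaxed molecules of the two sides; free energies are for ideal gases at 298.15 K, each species at 1 atm. This step's reaction energy is -38.7 kcal/mol in electronic energy and -19.6 kcal/mol in free energy: a correction of +19.1 kcal/mol. By itself the entropy term is +15.9 kcal/mol: of two molecules' translation and rotation only one molecule's is left in the product; zero-point energy and thermal enthalpy make up the other +3.2 kcal/mol of the correction. Taking every class together, over 22,021 computed steps in which two molecules become one, none larger than 28 non-hydrogen atoms, the correction has a median of +18.1 kcal/mol, and four in five lie between +16.1 kcal/mol and +19.7 kcal/mol; a step of an unknown class can go by this: add 18.1 kcal/mol to its electronic reaction energy, give or take 2.0 kcal/mol. The margin is too narrow for some kinds of joining, though, whose correction is only about 15 kcal/mol. +18.6 kcal/mol is the median correction of 512 counted steps of this one class; four in five of them lie from +17.7 kcal/mol to +19.7 kcal/mol; the step told here stands inside that range. The class's rule gives a further step's reaction energy in free energy as its electronic reaction energy plus 18.6 kcal/mol, give or take 1.1 kcal/mol (how far that range reaches from its median); the two margins come from how far the corrections scatter; the error of the level itself is in neither. This step by the coarser rule: -20.6 kcal/mol, against -19.6 kcal/mol from the calculation, a gap of 1.0 kcal/mol, inside that rule's margin of 2.0 kcal/mol. The class's rule on this step: -38.7 kcal/mol plus 18.6 kcal/mol gives -20.1 kcal/mol, 0.5 kcal/mol from the computed -19.6 kcal/mol, inside the class's margin of 1.1 kcal/mol; on this step the class's rule is the closer of the two. The def2-SVP basis is too small for the bonds of oxidised sulfur. With the geometries unchanged, a better level, ωB97M-V/def2-TZVP, gives this step an electronic reaction energy of -31.4 kcal/mol.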